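Exam question: how high is the barrier of the step `C[Si-:2](C)[S@H+:9]CC1CC1>>C[SiH:2](C)[S:9]CC1CC1` at each of three levels of theory, and how far do those levels differ for this saddle point?

In answer, Si2-H9 has to form and S9-H9 has to break. Read from the left, Si2 bears two methyl groups and a formal negative charge, while S9 bears H9, a formal positive charge and a methylene group that leads to a three-membered carbon ring. Si2 and S9 are joined on both sides of the arrow, so H9 passes between two neighbouring atoms. On the right, the former H9 sits on Si2, both formal charges are gone, and S9 keeps its methylene group and the ring.

The step drawn here, read from left to right, is a shift of a hydrogen from sulfur to silicon in the Lewis adduct of a silylene with a single thiol molecule, the second half of the insertion into the S-H bond, computed in the gas phase.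

The saddle point and the minima on both sides were optimised at B3LYP-D3(BJ)/def2-SVP, and the remaining two levels are single points on those structures. Three questions are open. How high does the saddle point lie above the reactant at each level? Where does the product lie against the reactant? How far does each single-point barrier stand from the barrier at the level of the structures?

Here the level is B3LYP-D3(BJ)/def2-SVP in the gas phase, energies are told in electronic energy and a barrier is measured from the reactant at its lowest located minimum, save where something else is named.

Start with the barrier at the level of the structures themselves, where the calculation finds a barrier of 10.5 kcal/mol above the reactant at its lowest located minimum, in electronic energy at B3LYP-D3(BJ)/def2-SVP in the gas phase. The next level in turn gives a barrier of 13.2 kcal/mol above the reactant at its lowest located minimum, in electronic energy at M06-2X/6-311+G(d,p)//B3LYP-D3(BJ)/def2-SVP in the gas phase. The remaining level gives a barrier of 13.6 kcal/mol above the reactant at its lowest located minimum, in electronic energy at ωB97M-V/def2-TZVP//B3LYP-D3(BJ)/def2-SVP in the gas phase.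

Now the far end of the path, the product with the former H9 on Si2. Taken in the same sequence, the calculation has a reaction energy of -52.4 kcal/mol between the reactant and the product, each at its lowest located minimum, in electronic energy at B3LYP-D3(BJ)/def2-SVP in the gas phase. Next stands a reaction energy of -53.0 kcal/mol between the reactant and the product, each at its lowest located minimum, in electronic energy at M06-2X/6-311+G(d,p)//B3LYP-D3(BJ)/def2-SVP in the gas phase. Then comes a reaction energy of -54.8 kcal/mol between the reactant and the product, each at its lowest located minimum, in electronic energy at ωB97M-V/def2-TZVP//B3LYP-D3(BJ)/def2-SVP in the gas phase.

That leaves the distance between the barriers, again level by level. Going from B3LYP-D3(BJ)/def2-SVP to M06-2X/6-311+G(d,p)//B3LYP-D3(BJ)/def2-SVP, in electronic energy in the gas phase, raises the barrier, counted from the reactant at its lowest located minimum, by 2.7 kcal/mol. For the remaining level, going from B3LYP-D3(BJ)/def2-SVP to ωB97M-V/def2-TZVP//B3LYP-D3(BJ)/def2-SVP, in electronic energy in the gas phase, raises the barrier, counted from the reactant at its lowest located minimum, by 3.1 kcal/mol.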